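Which bonds form and which break in this step? Here is the step: `[CuH:4]<-1(<-[P](C)(C)C)(<-[P](C)(C)C)<-[CH2:3]=[CH:1]1COCn1c(CC2=CC=C[C@@H]3[C@@H]2C=CC=C3)c(CC)c([nH]c1=O)=O>>[Cu:4]([CH2:3][CH2:1]COCn1c(=O)[nH]c(=O)c(c1CC1[C@H]2C=CC=C[C@@H]2C=CC=1)CC)(<-[P](C)(C)C)<-[P](C)(C)C`. As drawn, C1-H4 forms, and Cu4-H4 and Cu4-C1 break. What happens here is the shift of a hydride from copper to the inner carbon of a bound alkene.

Now read the start. H4 sits on Cu4, and Cu4 holds the alkene C1-C3 side-on, with C3 as the end methylene. The ligands of Cu4 at the start include two trimethylphosphine ligands. C1 carries an ether chain that ends on a nitrogen of a six-membered ring with two carbonyl groups; that ring also bears an ethyl group and a methylene link to a fused pair of six-membered carbon rings. At the end Cu4 sits on C3 as an alkyl copper, with the former H4 now on C1 and both phosphines still attached.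

The drawing leaves some questions open. Which way round does the hydrogen add? The drawing fixed the direction of addition, the calculation did not choose it, and the direction that puts Cu4 on C1 is not told here. Did anything else in the molecule get a turn? No other reactive group of the molecule was examined. Which spin state do we take? The complex was taken as a singlet throughout.

With those settled, turn to the calculation. The origin of the coordinates and energies is OrbMol v2, which is a neural network potential; it was trained to reproduce ωB97M-V/def2-TZVPD, and geometries and energies carry a correction from a small network, which learned at that level from related steps but from none that leave copper on the end carbon. What happens to the shape on the way up? Cu4-H4 passes from 1.60 Å at the start to 1.62 Å at the saddle point, while Cu4-C1 goes from 2.24 Å at the start to 2.13 Å in the transition structure. At the start C1-C3 is 1.35 Å, at the transition state 1.42 Å. At the transition state C1-H4 measures 1.66 Å. Bond lengths at the end are not given, as too few were checked.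

How much energy does the step take? Numbers mean gas-phase electronic energy, counted from the starting minimum. The path passes through a saddle point 8.9 kcal/mol above the start. One starting conformer lies behind the barrier. The step ends 12.8 kcal/mol below its start, which leaves a barrier that comes to 21.7 kcal/mol for the way back. The electronic energies include no zero-point energy, while a hydrogen moves in this step.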